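In `FC(F)[C:9]#[CH:7].C[BH:1]C>>C[B:1](C)[C:9](C(F)F)=[CH2:7]`, the bonds to be made are C9-B1 and C7-H1, and the bond to be broken is B1-H1. The step drawn here, read from left to right, is a hydroboration of an alkyne by a free monomeric borane, boron and hydrogen adding to one side over four centres. The left side holds the terminal alkyne `[CH:7]#[C:9]C(F)F`, in which a triple bond joins C9 to C7; C7 carries one hydrogen and C9 carries a difluoromethyl group. Its partner, `C[BH:1]C`, is a borane whose boron atom B1 bears two methyl groups and H1. The right side holds a single molecule, the alkenylborane `[CH2:7]=[C:9]([B:1](C)C)C(F)F`. H1 passes from B1 to C7, which becomes a methylene end with two hydrogens. C9, the carbon with the difluoromethyl group, is the one bonded to boron in the product. The link between C9 and C7 is drawn there as a double bond. B1 has three carbon neighbours on this side: two methyl carbons and C9. Electronic energies in the gas phase are used throughout; reaction energies are differences between the separate, relaxed molecules of the two sides; both levels are run on one set of geometries, from B3LYP-D3(BJ)/def2-SVP. This step's reaction energy reads -55.3 kcal/mol at B3LYP/def2-SVP and -60.8 kcal/mol at B3LYP-D3(BJ)/def2-SVP, a shift of -5.5 kcal/mol. Over 104 counted steps of this class, the median shift is -5.3 kcal/mol and eight of ten fall between -8.0 kcal/mol and -4.2 kcal/mol; this step is among those counted and lies inside that span. With a further step of this class in hand, the class's rule gives that step's reaction energy at B3LYP-D3(BJ)/def2-SVP as the one at B3LYP/def2-SVP less 5.3 kcal/mol; 2.7 kcal/mol is the margin (how far that span reaches from its median); the margin tells how well the one level can stand in for the other in this class, not how accurate either is. Applied to this step, the rule turns -55.3 kcal/mol into -60.6 kcal/mol (less 5.3 kcal/mol); the calculation at B3LYP-D3(BJ)/def2-SVP has -60.8 kcal/mol, 0.2 kcal/mol away, inside the margin.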